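Look at what sits on the reacting atoms in `[CH3:4][OH:6].COC[N:1]=[CH2:8]>>[CH2:4]=[O:6].COC[NH:1][CH3:8]`. The step drawn here, read from left to right, is an uncatalysed transfer of two hydrogens from an alcohol to an imine. What do you find on the left? The alcohol `[CH3:4][OH:6]` is methanol: C4 bears three hydrogens, H4 among them, and the oxygen O6, which carries H6. The imine `[CH2:8]=[N:1]COC` has a methylene end at C8, double-bonded to N1, and N1 bears a methoxymethyl group. Which bonds change? H4 passes from C4 to C8: H4-C4 breaks and H4-C8 forms. H6 passes from O6 to N1: O6-H6 breaks and H6-N1 forms. C4-O6 rises to a double bond, and that gives you formaldehyde, `[CH2:4]=[O:6]`. C8-N1 drops to a single bond. What stands at nitrogen on the right? In the amine `[CH3:8][NH:1]COC`, N1 carries the former H6, a methyl group built on C8, and the methoxymethyl group. Every structure stays as optimised in the gas phase; a solvent model changes the energy alone; as its zero a barrier has the separated molecules; one level serves throughout, B3LYP-D3(BJ)/def2-SVP, and the energies are electronic. For this step a barrier of 19.0 kcal/mol in the gas phase stands beside one of 19.9 kcal/mol in a conductor-like polarizable continuum model of toluene, a shift of +0.9 kcal/mol with the change of medium. Taking the 167 counted steps of the class together, the same change of medium shifts the barrier by +0.8 kcal/mol in the median, and by +0.4 kcal/mol to +1.1 kcal/mol in eight of ten; this step, itself counted, lies within that span. Should a further step of the class come up, add 0.8 kcal/mol to its barrier in the gas phase to estimate the one in the conductor-like model of toluene; the margin that goes with the estimate is 0.4 kcal/mol, the farthest that the span runs from its median; what the margin covers is the shift's spread among the counted steps, not a model's error. Taking this step as the case, 19.0 kcal/mol plus 0.8 kcal/mol is 19.8 kcal/mol, while the conductor-like model of toluene gives 19.9 kcal/mol; the gap, 0.1 kcal/mol, lies inside the margin; had nothing been added, 0.9 kcal/mol would lie between the two. This step's gas-phase barrier is better taken from ωB97M-V/def2-TZVP, which on the same geometries gives 29.6 kcal/mol.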